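This case turns on a three-membered ring and the chain attached to it. The reactant `C[CH:9](O)[CH2:1][CH:3]1[CH2:4][O:2]1` holds that ring, built from two carbons and one oxygen. The oxygen is O2, and the carbons are C3 and C4. C4 is a methylene carbon. C3 carries the chain through a second methylene carbon, C1. C9, bonded to C1, bears a hydroxyl group and a methyl group.

The reaction as drawn is `C[CH:9](O)[CH2:1][CH:3]1[O:2][CH2:4]1>>C[CH:9](O)[CH:3]=[CH2:1].[O:2]=[CH2:4]`. Comparing the two sides, C9 has moved from C1 to C3: C3-C9 forms and C9-C1 breaks. Both ring bonds at C3 are lost as well: C3-C4 breaks and C3-O2 breaks, which leaves C4 and O2 joined to each other in `[CH2:4]=[O:2]`. C4-O2 rises to a double bond, and C3-C1 rises to a double bond in `[CH2:1]=[CH:3][CH:9](C)O`, which keeps the hydroxyl group and the methyl group on C9. One bond forms and three break. C3 stands in three of these four bonds, and C9 in two. Two matters stay open from the drawing: where on the path the transition state lies, and the order in which these bonds change.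

What follows is electronic energy at B3LYP-D3(BJ)/def2-SVP in the gas phase wherever nothing else is named, with each barrier counted from the minimum at the reactant end of the path. Bond orders are Wiberg bond orders in the IAO basis.

Look at C3 with C9, C4 and O2, and at C9 with C1: 3% into the stretch of the path in which the bonds change, the electronic energy at B3LYP-D3(BJ)/def2-SVP in the gas phase stands at 41.1 kcal/mol above the minimum at the reactant end of the path; C3-C9 is 2.35 Å long (bond order 0.03), C9-C1 is 1.68 Å long (0.89), C3-C4 is 1.45 Å long (1.01), C3-O2 is 1.73 Å long (0.80).

Where does the transition state lie? The transition state comes at 50% of the stretch of the path in which the bonds change. The four forming and breaking bonds have made 50% of their change in bond order at the transition state, on average: by that measure (under 40% early, over 60% late) it is central; where it lies on the way, in per cent of the stretch, is another measure.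

Of the two ring bonds at C3, which has come further at that point? C3-O2 is further along than C3-C4 at the transition state.

Return to the four bonds C3-C9, C9-C1, C3-C4 and C3-O2: 50% into the stretch of the path in which the bonds change, the electronic energy at B3LYP-D3(BJ)/def2-SVP in the gas phase stands at 83.8 kcal/mol above the minimum at the reactant end of the path; C3-C9 is 1.94 Å long (bond order 0.45), C9-C1 is 2.13 Å long (0.34), C3-C4 is 1.56 Å long (0.89), C3-O2 is 2.22 Å long (0.20). At 50% of that stretch the path is not yet at its end: the energy there lies 77.4 kcal/mol above the minimum at the product end of the path. The reaction as drawn has a reaction energy of 6.4 kcal/mol in electronic energy between the minima at the two ends of the path at B3LYP-D3(BJ)/def2-SVP in the gas phase.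

How high is the barrier? The calculation gives a barrier in electronic energy above the minimum at the reactant end of the path at B3LYP-D3(BJ)/def2-SVP in the gas phase that comes to 83.8 kcal/mol. Beside it stands a barrier in electronic energy above the minimum at the reactant end of the path at ωB97M-V/def2-TZVP//B3LYP-D3(BJ)/def2-SVP in the gas phase that comes to 87.6 kcal/mol.

Do the bonds change together or one after the other? Along the path C3-O2 changes before C3-C9, and along the path C3-C9 changes before C3-C4. In the same way, along the path C9-C1 changes before C3-C4, and along the path C3-C4 lags behind C3-O2. Along the path the bonds change in one stage.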